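`C/[N+:6]([O-:1])=[CH:8]/c1ccc(F)cc1.C/[CH:4]=[CH:3]/[N+](=O)[O-]`

Let us put the bonds on the board before anything else. Two new bonds are needed: C8-C4 forms and O1-C3 forms. With them, O1, N6, C8, C4 and C3 close into a ring of five atoms. Here is the whole change with its labels: `C/[N+:6]([O-:1])=[CH:8]/c1ccc(F)cc1.C/[CH:4]=[CH:3]/[N+](=O)[O-]>>C[N:6]1[O:1][C@@H:3]([N+](=O)[O-])[C@H:4](C)[C@H:8]1c1ccc(F)cc1`.

The three-atom partner is `C/[N+:6]([O-:1])=[CH:8]/c1ccc(F)cc1`. It carries a formal negative charge on O1 and a formal positive charge on N6, and C8 bears the fluorophenyl ring. The two-atom partner is `C/[CH:4]=[CH:3]/[N+](=O)[O-]`. There C3 bears the nitro group and C4 bears the methyl group. In the drawn structures C8-N6 drops to a single bond, and C4-C3 drops to a single bond as well.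

Now the fork. Both paths make the same two bonds between the same atoms. They go by the names exo and endo, and they end in two different stereoisomers. The exo path gives `C[C@@H]1[C@@H](c2ccc(F)cc2)N(C)O[C@H]1[N+](=O)[O-]`, and the endo path gives `C[C@H]1[C@@H](c2ccc(F)cc2)N(C)O[C@@H]1[N+](=O)[O-]`. What we ask is this. How long are the two forming bonds at each transition state? Which of the two has come further? How high is each barrier, and how wide is the gap between them?

We begin with geometry. On the exo path the calculation gives 2.05 Å for C8-C4 and 2.06 Å for O1-C3 at the exo transition state. Turning to the endo path, it gives 2.05 Å for C8-C4 and 2.04 Å for O1-C3 at the endo transition state.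

Before we talk about progress and charges we need one convention: by bond order is meant the Wiberg bond order in the IAO basis, by charge the IAO charge, at B3LYP-D3(BJ)/def2-SVP. Where along the way do these saddle points lie? At this level, the transition state is central in both paths. For the endo path we can also ask about the two new bonds against each other, and the calculation finds that at the endo transition state, O1-C3 is less advanced than C8-C4. As for the oxygen end, the exo saddle point carries a charge of -0.39 e on O1 at the exo transition state, and the endo one carries a charge of -0.37 e on O1 at the endo transition state. Setting the two structures side by side, this level of theory finds that the two paths are about the same in the C8-C4 distance, the O1-C3 distance, the charge on C8, the charge on O1, the charge on C4 and the charge on C3, all at the transition state.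

Now the energies, and again one convention comes with them: barriers are counted from the separated molecules; unless something else is named they are given in electronic energy, in the gas phase, at M06-2X/def2-TZVP//B3LYP-D3(BJ)/def2-SVP. What does each path release overall? At this level, the reaction energy between the separate, relaxed molecules of the two sides at M06-2X/def2-TZVP on the exo path, -31.0 kcal/mol, and that on the endo path, -30.7 kcal/mol, are about the same.

Then the heights. The calculation finds that going from the exo path to the endo path lowers the barrier at M06-2X/def2-TZVP by 1.9 kcal/mol, from 17.9 kcal/mol to 16.0 kcal/mol. For the verdict at this level of theory, the endo path is favoured over the exo path, of the paths computed. How does the comparison look at the level of the geometries themselves? There the calculation finds that the barrier at B3LYP-D3(BJ)/def2-SVP on the exo path, 10.9 kcal/mol, is higher than that on the endo path, 8.9 kcal/mol.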